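Which of the two orientations in which `[CH2:1]=[N+:9]([O-:8])CC` can add across the triple bond of `[CH:4]#[C:6]C(F)(F)F` has the lower barrier, and what sets the two transition states apart?

Both paths start from the same two structures. In the nitrone, C1 is the methylene end, doubly bonded to N9; N9 carries the ethyl group and a formal positive charge, and O8 carries a formal negative charge. In the alkyne, C6 bears the trifluoromethyl group and C4 bears the hydrogen. The two reacting ends of the nitrone are C1 and O8, the two reacting ends of the alkyne are C4 and C6, and there are two ways to pair them.

On the substituted carbon at carbon path, `CC[N+:9](=[CH2:1])[O-:8].FC(F)(F)[C:6]#[CH:4]>>CC[N:9]1[CH2:1][C:6](C(F)(F)F)=[CH:4][O:8]1`, the new bonds are C1-C6 and O8-C4, and the product `CC[N:9]1[CH2:1][C:6](C(F)(F)F)=[CH:4][O:8]1` has the trifluoromethyl group on the ring carbon joined to C1. On the substituted carbon at oxygen path, `CC[N+:9](=[CH2:1])[O-:8].FC(F)(F)[C:6]#[CH:4]>>CC[N:9]1[CH2:1][CH:4]=[C:6](C(F)(F)F)[O:8]1`, the new bonds are C1-C4 and O8-C6, and the product `CC[N:9]1[CH2:1][CH:4]=[C:6](C(F)(F)F)[O:8]1` has that group on the ring carbon joined to O8. Each product is a ring of five atoms: N9, C1, O8 and the two alkyne carbons. Either way two bonds form, C1-N9 drops to a single bond, and the carbon-carbon triple bond drops to a double bond. In both products the formal charges are gone, and N9 and O8 remain joined in the ring.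

Four questions are open. How far have the new bonds come at each transition state? How high is each barrier? How are the charges spread at the two transition states? How do the two products compare in energy?

The answer starts at the transition states, where on each path the reacting atoms form a ring of five atoms. For what follows, the charges are IAO charges and the bond orders are of Wiberg's kind, in the IAO basis, at B3LYP-D3(BJ)/def2-SVP.

How far has each new bond come on the substituted carbon at carbon path? C1-C6 has covered 30% of the way to its product bond order at the transition state of the substituted carbon at carbon path, and O8-C4 has covered 29% of the way to its product bond order. Set side by side, at the transition state of the substituted carbon at carbon path, C1-C6 and O8-C4 are about equally far along.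

And on the substituted carbon at oxygen path? C1-C4 has covered 32% of the way to its product bond order at the transition state of the substituted carbon at oxygen path, and O8-C6 has covered 27% of the way to its product bond order. As for where these saddle points stand, the transition state is early in both paths.

Now the heights of the two saddle points. The level is ωB97M-V/def2-TZVP//B3LYP-D3(BJ)/def2-SVP in the gas phase and the energies are given in electronic energy, unless something else is named; a barrier is counted from the separated molecules. For the two transition states, going from the substituted carbon at carbon path to the substituted carbon at oxygen path raises the barrier in electronic energy above the separated molecules at ωB97M-V/def2-TZVP//B3LYP-D3(BJ)/def2-SVP in the gas phase by 2.0 kcal/mol, from 6.6 kcal/mol to 8.6 kcal/mol. On these barriers, the substituted carbon at carbon path is favoured over the substituted carbon at oxygen path, of the paths computed.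

What do the charges show at the two saddle points? On the nitrone side, the two paths are about the same in the charge on C1 and the charge on O8, all at the transition state.

And the two alkyne carbons? The calculation assigns C6 with a charge of -0.17 e at the transition state of the substituted carbon at carbon path and C4 with a charge of -0.10 e. The other path shows C4 with a charge of -0.22 e at the transition state of the substituted carbon at oxygen path and C6 with a charge of -0.05 e.

Turning to the two products, the reaction energy in electronic energy between the separate, relaxed molecules of the two sides at ωB97M-V/def2-TZVP//B3LYP-D3(BJ)/def2-SVP in the gas phase on the substituted carbon at oxygen path, -54.2 kcal/mol, is higher than that on the substituted carbon at carbon path, -57.9 kcal/mol.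

Finally, for the same two transition states, the barrier in electronic energy above the separated molecules at B3LYP-D3(BJ)/def2-SVP in the gas phase on the substituted carbon at carbon path, 1.3 kcal/mol, is lower than that on the substituted carbon at oxygen path, 3.3 kcal/mol.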